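Look at the starting molecule with me, `C[O:4][c:1]1[cH:3]nc[nH:2]1`. It is a five-membered ring holding two nitrogens, and the reacting atoms sit side by side in it. C1 carries the methoxy group through O4. On one side of C1 stands N2, which bears a hydrogen; on the other side stands C3, which bears a hydrogen and is bonded to the second ring nitrogen.

Now look at the product, `C[O:4][C@@H:3]1N=C[NH+:2]=[C-:1]1`. Where is the methoxy group? On C3. The O4-C3 bond forms and the O4-C1 bond breaks, so the oxygen has shifted from one ring carbon to its neighbour. As drawn, C1 is left with a formal negative charge, and N2 has a formal positive charge. C3 has four different neighbours and is a stereocentre.

What does the saddle point look like? O4, C1 and C3 make a three-membered ring of reacting atoms there, and the C1-N2 bond, which also changes, lies outside that ring. The saddle point and the minima on both sides of it were optimised at B3LYP-D3(BJ)/def2-SVP; the other two levels you will meet are single points on those geometries.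

Two things are open. How high is the barrier for such a shift? And how much does the number depend on the level that is named with it?

Before any energy, the convention: unless something else is named, an energy here is an electronic energy at B3LYP-D3(BJ)/def2-SVP in the gas phase, and a barrier is counted from the minimum at the reactant end of the path.

Start with the shifts, one level after another. For the first change of level, the result is that in electronic energy in the gas phase, the change from B3LYP-D3(BJ)/def2-SVP to M06-2X/def2-TZVP//B3LYP-D3(BJ)/def2-SVP lowers the barrier, counted from the minimum at the reactant end of the path, by 1.7 kcal/mol. For the second, in electronic energy in the gas phase, the change from B3LYP-D3(BJ)/def2-SVP to ωB97M-V/def2-TZVP//B3LYP-D3(BJ)/def2-SVP lowers the barrier, counted from the minimum at the reactant end of the path, by 5.4 kcal/mol.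

Now the barriers themselves, in the same order of levels. At the geometry's own level the oxygen shift has a barrier of 87.4 kcal/mol in electronic energy above the minimum at the reactant end of the path at B3LYP-D3(BJ)/def2-SVP in the gas phase. The first single-point level yields a barrier of 85.7 kcal/mol in electronic energy above the minimum at the reactant end of the path at M06-2X/def2-TZVP//B3LYP-D3(BJ)/def2-SVP in the gas phase. The second one assigns to the step a barrier of 82.0 kcal/mol in electronic energy above the minimum at the reactant end of the path at ωB97M-V/def2-TZVP//B3LYP-D3(BJ)/def2-SVP in the gas phase.

What about the energy of the product against the starting molecule? Take the levels in the same order again. The geometry's own level puts the step at a 58.8 kcal/mol reaction energy in electronic energy between the minima at the two ends of the path at B3LYP-D3(BJ)/def2-SVP in the gas phase. Next comes a 56.7 kcal/mol reaction energy in electronic energy between the minima at the two ends of the path at M06-2X/def2-TZVP//B3LYP-D3(BJ)/def2-SVP in the gas phase. The list closes with a 53.5 kcal/mol reaction energy in electronic energy between the minima at the two ends of the path at ωB97M-V/def2-TZVP//B3LYP-D3(BJ)/def2-SVP in the gas phase.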